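Each carbon of the ring in `[cH:8]1[cH:4][n:9][n:11][cH:6][n:3]1` carries one hydrogen and no further group. C4 sits between C8 and N9, and C6 sits between N3 and N11, with N9 and N11 bonded to each other. In `[CH2:2]=[CH:7]CCC` the methylene end C2 bears only its hydrogens, while C7 carries the propyl chain. The whole change is drawn as `[cH:8]1[cH:4][n:9][n:11][cH:6][n:3]1.CCC[CH:7]=[CH2:2]>>CCC[C@@H:7]1[C@@H:6]2[N:11]=[N:9][C@@H:4]([CH:8]=[N:3]2)[CH2:2]1`.

As drawn, from left to right, this step is a Diels-Alder reaction of an azine with an alkene.

Two bonds form, C4-C2 and C6-C7, each joining a ring carbon to one end of the alkene. C2-C7 drops to a single bond, and both N9-N11 and C8-N3 rise to double bonds. The propyl chain stays on C7, which is now bonded to C6.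

The saddle point of this step and the minima on both sides were optimised at B3LYP-D3(BJ)/def2-SVP, in the gas phase. Every other level used here is a single point on those structures. Both single-point levels carry the same functional and differ in basis set. How high is the barrier at each level? What reaction energy belongs to each? By how much, and in which direction, does each single point differ from the geometry's own level?

Barriers are counted from the separated molecules; unless something else is named they are given in electronic energy, in the gas phase, at B3LYP-D3(BJ)/def2-SVP. For the saddle point of this step, the calculation finds a 15.7 kcal/mol barrier in electronic energy above the separated molecules at B3LYP-D3(BJ)/def2-SVP in the gas phase. The first single point on those structures brings a 15.2 kcal/mol barrier in electronic energy above the separated molecules at M06-2X/6-31G(d)//B3LYP-D3(BJ)/def2-SVP in the gas phase. The second single point comes to an 18.6 kcal/mol barrier in electronic energy above the separated molecules at M06-2X/def2-TZVP//B3LYP-D3(BJ)/def2-SVP in the gas phase.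

Now the reaction energies, taken for the bicyclic product against the two starting molecules. For `CCC[C@H]1C[C@@H]2C=N[C@H]1N=N2`, the calculation arrives at a -16.4 kcal/mol reaction energy in electronic energy between the separate, relaxed molecules of the two sides at B3LYP-D3(BJ)/def2-SVP in the gas phase. The first single point brings a -22.9 kcal/mol reaction energy in electronic energy between the separate, relaxed molecules of the two sides at M06-2X/6-31G(d)//B3LYP-D3(BJ)/def2-SVP in the gas phase. The second single point comes to a -17.5 kcal/mol reaction energy in electronic energy between the separate, relaxed molecules of the two sides at M06-2X/def2-TZVP//B3LYP-D3(BJ)/def2-SVP in the gas phase.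

That leaves the barrier at each single point, taken against the level of the geometry. Set against B3LYP-D3(BJ)/def2-SVP, M06-2X/6-31G(d)//B3LYP-D3(BJ)/def2-SVP moves the barrier, counted from the separated molecules, by 0.5 kcal/mol, which counts as about the same, both in electronic energy in the gas phase. The second single point is the remaining case. Set against B3LYP-D3(BJ)/def2-SVP, M06-2X/def2-TZVP//B3LYP-D3(BJ)/def2-SVP raises the barrier, counted from the separated molecules, by 2.9 kcal/mol, both in electronic energy in the gas phase.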